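`C[C:7]1(C)[NH:3][C:4](=O)[C@@H:8]1O`

Which bonds between the labelled atoms N3, C4, C7 and C8 have to be made and broken in `C[C:7]1(C)[NH:3][C:4](=O)[C@@H:8]1O>>C[C:7](C)=[CH:8]O.O=[C:4]=[NH:3]`?

In this step a carbon-carbon bond breaks, a carbon-nitrogen bond breaks, a carbon-carbon single bond becomes a double bond and a carbon-nitrogen single bond becomes a double bond; the steps of its class, steps that start from one molecule, taken from two public data sets and computed anew, all share this pattern of bonds between the same elements. In the steps of one class the same bonds change and the same ones share an atom; the members have at most 9 non-hydrogen atoms.

What is the starting molecule? It is a beta-lactam, a cyclic amide whose four-membered ring holds one nitrogen and three carbons.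

What sits at the atoms that react? N3 carries one hydrogen and joins C4 to C7. C4 is the carbonyl carbon, with its oxygen doubly bonded. C7 carries two methyl groups and no hydrogen. C8 links C7 to C4, carries a hydroxyl group and one hydrogen, and is the one stereocentre as drawn.

Which bonds change? C4-C8 breaks, and C7-N3 breaks. These two ring bonds share no atom. C7-C8 rises to a double bond, and N3-C4 rises to a double bond.

What stands at the end? The ring is opened into two molecules. One is the enol `C[C:7](C)=[CH:8]O`, whose new double bond joins C7, with its two methyl groups, to C8, with its hydroxyl group and hydrogen. The other is isocyanic acid `[NH:3]=[C:4]=O`, in which C4 now bears double bonds to both N3 and its oxygen.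

One level throughout, B3LYP-D3(BJ)/def2-SVP, gas phase, geometries and harmonic frequencies included; in this class one molecule passes through the saddle point; each barrier is taken from the minimum at the reactant end of the path. At absolute zero the vibrations still hold energy, the zero-point energy; its change up to the saddle point corrects the electronic barrier. A correction of -1.8 kcal/mol leads from this step's barrier of 45.2 kcal/mol in electronic energy to 43.4 kcal/mol with zero-point energy. Among 77 steps of this class the correction runs from -3.9 kcal/mol to -1.9 kcal/mol in four cases of five, with -3.1 kcal/mol as its median; the step told here lies over that range. With 3.1 kcal/mol taken off, the electronic barrier met the barrier with zero-point energy within 1.2 kcal/mol in at least four of five counted steps; the same serves for a further step of the class. Here: 42.1 kcal/mol with the median correction, 43.4 kcal/mol by the calculation: 1.3 kcal/mol apart, outside the margin.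

How often such an estimate holds was counted on some computed cases of the class; for further cases it may hold less often.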